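Let us begin at the reactant end of the path, where every bond stands as drawn. Here is the whole step, from left to right: `CC[C:7]#[N+:8][CH2-:9].C[C:5](C)=[CH:3]CC#N>>CC[C:7]1=[N:8][CH2:9][C:5](C)(C)[C@H:3]1CC#N`. As drawn, from left to right, this step is a 1,3-dipolar cycloaddition of a nitrile ylide to an alkene.

Take the first molecule, `[CH2-:9][N+:8]#[C:7]CC`, and read it atom by atom with me. You have an ethyl group on C7. C7 carries a triple bond to N8, and N8 carries the positive charge. N8 is joined to C9, a methylene end with the negative charge. So you are looking at three atoms in a row, C7, N8 and C9, and the two outer atoms are the ones that take up the new bonds.

Now take the second molecule, `C[C:5](C)=[CH:3]CC#N`. Its double bond runs between C5 and C3. C5 bears two methyl groups. C3 bears one hydrogen and a methylene group that leads on to the cyano group.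

Compare these with the right-hand side, `CC[C:7]1=[N:8][CH2:9][C:5](C)(C)[C@H:3]1CC#N`. Two bonds form: C7-C3 and C9-C5. C3-C5 drops to a single bond, and C7-N8 drops from a triple to a double bond. You can see that C5 now bears its two methyl groups, C3 and C9, while C3 bears C5, C7 and the side chain with the cyano group. The ethyl group stays on C7. The drawn molecule on the right holds a five-membered ring with one nitrogen in it.

You need two conventions for the rest of this case. Energies are given in electronic energy at B3LYP-D3(BJ)/def2-SVP in the gas phase and a barrier is counted from the complex of the two partners, unless something else is named. Charges are IAO charges and bond orders are Wiberg bond orders in the IAO basis.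

Now to the path itself, and keep your eye on the atom pairs C7 and C3, C9 and C5: 3% of the way along the stretch of the path in which the bonds change, the electronic energy at B3LYP-D3(BJ)/def2-SVP in the gas phase lies 6.5 kcal/mol above the complex of the two partners; C7-C3 measures 2.70 Å (bond order 0.06), C9-C5 measures 2.89 Å (0.06).

Where on the way to C7-C3 and C9-C5 does the transition state lie? The transition state is reached at 37% of the stretch of the path in which the bonds change.

How high is the barrier on the way to C7-C3 and C9-C5? In the calculation you meet a barrier that comes to 11.2 kcal/mol above the complex of the two partners, in electronic energy at B3LYP-D3(BJ)/def2-SVP in the gas phase. Beside it stands a barrier that comes to 12.9 kcal/mol above the complex of the two partners, in electronic energy at ωB97M-V/def2-TZVP//B3LYP-D3(BJ)/def2-SVP in the gas phase.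

How far have C7-C3 and C9-C5 come at the transition state? The two forming bonds have made 25% of their change in bond order at the transition state, on average: by that measure (under 40% early, over 60% late) it is early; where it lies on the way, in per cent of the stretch, is another measure. Along the path the bonds change in one stage.

Go on along the path and look at C7-C3 and C9-C5 again: 97% of the way along the stretch of the path in which the bonds change, the electronic energy at B3LYP-D3(BJ)/def2-SVP in the gas phase lies 39.9 kcal/mol below the complex of the two partners; C7-C3 measures 1.79 Å (bond order 0.88), C9-C5 measures 1.63 Å (0.93).

At 97% of that stretch the path is not yet at its end: the energy there lies 22.0 kcal/mol above the minimum at the product end of the path. The calculation gives a reaction energy of -61.9 kcal/mol between the minima at the two ends of the path, in electronic energy at B3LYP-D3(BJ)/def2-SVP in the gas phase. B3LYP-D3(BJ)/def2-SVP puts this step's reaction energy too high: on the same geometries ωB97M-V/def2-TZVP gives -70.8 kcal/mol.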